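`N#CC[C:1]#[N+:5][S-:4].CC(=O)O[CH:6]=[C:8](C)C`

Two bonds have to be made here, C1-C6 and S4-C8, and you will find all four of their atoms in `N#CC[C:1]#[N+:5][S-:4].CC(=O)O[CH:6]=[C:8](C)C>>CC(=O)O[C@@H:6]1[C:1](CC#N)=[N:5][S:4][C:8]1(C)C`. As drawn, from left to right, this step is a 1,3-dipolar cycloaddition of a nitrile sulfide to an alkene.

What are you looking at on the left? One molecule is the nitrile sulfide, a chain of C1, N5 and S4 with a triple bond C1-N5, a formal positive charge on N5 and a formal negative charge on S4. C1 carries a methylene group, and that methylene carries a cyano group. The other molecule is the alkene, with its double bond C6-C8. What sits at the two ends of that bond? C6 has one hydrogen and the oxygen of an acetate group; C8 has two methyl groups.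

And on the right? You have a single molecule, a five-membered ring with one nitrogen and one sulfur in it, and no formal charges. Its ring atoms are, in order, C1, N5, S4, C8 and C6. Which bonds are gone? None breaks outright: C1-N5 is triple on the left and double on the right, and C6-C8 drops to a single bond. C6 is a stereocentre in the product, drawn with one configuration.

A reaction energy is the difference between the separate, relaxed molecules of the two sides; only the level of the energy changes: the geometries are those of B3LYP-D3(BJ)/def2-SVP; the energies are electronic, in the gas phase. This step's reaction energy is -50.3 kcal/mol at B3LYP-D3(BJ)/def2-SVP and -46.3 kcal/mol at B3LYP-D3(BJ)/def2-TZVP: a shift of +4.0 kcal/mol. For this class (792 counted steps), the shift has a median of +3.6 kcal/mol, eight of ten from +2.7 kcal/mol to +4.7 kcal/mol; among those counted, this step lies inside that span. As to a further step of the class, add 3.6 kcal/mol to its reaction energy at B3LYP-D3(BJ)/def2-SVP to estimate the one at B3LYP-D3(BJ)/def2-TZVP, with a margin of 1.1 kcal/mol, that span's farthest reach from its median; that margin is on the change of level alone. For this step the rule yields -50.3 kcal/mol plus 3.6 kcal/mol, that is -46.7 kcal/mol, where B3LYP-D3(BJ)/def2-TZVP gives -46.3 kcal/mol, a gap of 0.4 kcal/mol, inside the margin. With the geometries unchanged, a better level, ωB97M-V/def2-TZVP, gives this step a reaction energy of -58.4 kcal/mol.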